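Student: How high is the barrier of this step, and how far does the number differ from one level of theory to another?

Tutor: Start with the drawing: `CS(=O)(=O)[C:8]([CH:2]=[CH2:4])=[CH2:9].Fc1cc(F)cc([CH:6]=[O:1])c1>>CS(=O)(=O)[C:8]1=[CH:2][CH2:4][C@@H:6](c2cc(F)cc(F)c2)[O:1][CH2:9]1`. In the first molecule, C8 carries the methylsulfonyl group and is bonded to C2 and to the methylene end C9. C2 bears one hydrogen and is bonded to the methylene end C4. In the second molecule, C6 is the aldehyde carbon: it is double-bonded to O1 and carries the ring with the two fluorines. The step drawn here, read from left to right, is a hetero-Diels-Alder reaction of a diene with a heterodienophile.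

Now read across the arrow. C4-C6 forms and C9-O1 forms, so two new bonds join the molecules. C2-C8 rises to a double bond. C4-C2 drops to a single bond, C8-C9 drops to a single bond, and C6-O1 drops to a single bond. The methylsulfonyl group stays on C8, and the ring with the fluorines stays on C6.

At the saddle point the reacting atoms form a ring of six atoms, and the shape is endo. The saddle point and the minima on both sides were optimised at B3LYP-D3(BJ)/def2-SVP in the gas phase. Every other level you will meet here is a single point on those geometries. So two questions are open. How high is the barrier on these structures? And what does each other level give for the barrier and for the energy of the whole step?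

One convention comes first: unless something else is named, barriers are counted from the separated molecules and given in electronic energy, in the gas phase, at B3LYP-D3(BJ)/def2-SVP. The geometry's own level assigns the step a 13.0 kcal/mol barrier above the separated molecules, in electronic energy at B3LYP-D3(BJ)/def2-SVP in the gas phase. For the whole step it gives a reaction energy of -25.5 kcal/mol between the separate, relaxed molecules of the two sides, in electronic energy at B3LYP-D3(BJ)/def2-SVP in the gas phase.

The first single point to ask about is B3LYP/6-31G(d). Here the step has a 25.7 kcal/mol barrier above the separated molecules, in electronic energy at B3LYP/6-31G(d)//B3LYP-D3(BJ)/def2-SVP in the gas phase. Between its two sides lies a reaction energy of -19.7 kcal/mol between the separate, relaxed molecules of the two sides, in electronic energy at B3LYP/6-31G(d)//B3LYP-D3(BJ)/def2-SVP in the gas phase. From B3LYP-D3(BJ)/def2-SVP to B3LYP/6-31G(d)//B3LYP-D3(BJ)/def2-SVP the barrier, counted from the separated molecules, rises by 12.7 kcal/mol; both barriers are in electronic energy in the gas phase.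

Two other functionals come with one shared basis set, in M06-2X/def2-TZVP and PBE0-D3(BJ)/def2-TZVP. The first of these assigns a 19.6 kcal/mol barrier above the separated molecules, in electronic energy at M06-2X/def2-TZVP//B3LYP-D3(BJ)/def2-SVP in the gas phase. The whole step then comes to a reaction energy of -28.1 kcal/mol between the separate, relaxed molecules of the two sides, in electronic energy at M06-2X/def2-TZVP//B3LYP-D3(BJ)/def2-SVP in the gas phase. From B3LYP-D3(BJ)/def2-SVP to M06-2X/def2-TZVP//B3LYP-D3(BJ)/def2-SVP the barrier, counted from the separated molecules, rises by 6.6 kcal/mol; both barriers are in electronic energy in the gas phase.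

The second brings a 15.3 kcal/mol barrier above the separated molecules, in electronic energy at PBE0-D3(BJ)/def2-TZVP//B3LYP-D3(BJ)/def2-SVP in the gas phase. Its figure for the whole step is a reaction energy of -30.8 kcal/mol between the separate, relaxed molecules of the two sides, in electronic energy at PBE0-D3(BJ)/def2-TZVP//B3LYP-D3(BJ)/def2-SVP in the gas phase. From B3LYP-D3(BJ)/def2-SVP to PBE0-D3(BJ)/def2-TZVP//B3LYP-D3(BJ)/def2-SVP the barrier, counted from the separated molecules, rises by 2.3 kcal/mol; both barriers are in electronic energy in the gas phase.

One functional remains, and it comes with two basis sets, as ωB97X-D/def2-SVP and ωB97X-D/def2-TZVP. With the first basis set the step has a 17.1 kcal/mol barrier above the separated molecules, in electronic energy at ωB97X-D/def2-SVP//B3LYP-D3(BJ)/def2-SVP in the gas phase. Across the arrow stands a reaction energy of -32.1 kcal/mol between the separate, relaxed molecules of the two sides, in electronic energy at ωB97X-D/def2-SVP//B3LYP-D3(BJ)/def2-SVP in the gas phase. From B3LYP-D3(BJ)/def2-SVP to ωB97X-D/def2-SVP//B3LYP-D3(BJ)/def2-SVP the barrier, counted from the separated molecules, rises by 4.1 kcal/mol; both barriers are in electronic energy in the gas phase.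

With the second basis set the calculation assigns a 22.3 kcal/mol barrier above the separated molecules, in electronic energy at ωB97X-D/def2-TZVP//B3LYP-D3(BJ)/def2-SVP in the gas phase. The two sides are separated by a reaction energy of -27.1 kcal/mol between the separate, relaxed molecules of the two sides, in electronic energy at ωB97X-D/def2-TZVP//B3LYP-D3(BJ)/def2-SVP in the gas phase. From B3LYP-D3(BJ)/def2-SVP to ωB97X-D/def2-TZVP//B3LYP-D3(BJ)/def2-SVP the barrier, counted from the separated molecules, rises by 9.3 kcal/mol; both barriers are in electronic energy in the gas phase.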